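Let us look at which bonds have to be made and which broken in this drawing: `N[C@H]1CN(c2nc(nc(Nc3[c:1]c(c(NC(c4ccc(cc4)Cl)=O)cc3)OC[CH:7]=[CH2:5])n2)N2C[C@H](C[C@@H](N)C2)N)C[C@H]1N>>c1(N2C[C@@H](N)[C@@H](N)C2)nc(nc(N2C[C@@H](N)C[C@@H](N)C2)n1)Nc1ccc(NC(c2ccc(Cl)cc2)=O)c2[c:1]1[CH2:5][CH:7]CO2`. C5-C1 forms, and it is the one new bond. Nothing is broken outright, while C5-C7 turns into a single bond. The step is an attack of an aryl radical on an allyl group that closes a six-membered ring.

What sits around the reacting atoms? C1 carries the unpaired electron in the reactant and bears no hydrogen. One of its ring neighbours holds the allyl oxygen, and the other holds the amino nitrogen that links the ring to the triazine. C5 is the terminal methylene of the allyl group. C7 is the inner carbon, bonded to the methylene on oxygen. In the product C7 carries the unpaired electron. The new ring counts six atoms, two of them shared with the benzene ring.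

Now the questions for the board. How far apart are C5 and C1 at the transition state, and how much has C5-C7 stretched there? The computed saddle point shows a C5-C1 distance of 2.31 Å in the transition state, alongside C5-C7 at 1.35 Å in the transition state. For comparison, the reactant side gives a C5-C7 separation of 1.32 Å at the start of the path. The product side gives C5-C1 of length 1.51 Å at the path's end and C5-C7 at 1.48 Å in the path's last minimum.

We turn to the energy, and numbers mean gas-phase electronic energy, measured from the reactant-side minimum. The source of both energies and geometries is a neural network potential, OrbMol v2. How high is the climb? The computation finds a 7.0 kcal/mol barrier. And where does the step finish? We arrive at a reaction energy of -38.4 kcal/mol between the minima at either end. The barrier rests on one initial conformer. The potential stands in for ωB97M-V/def2-TZVPD.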